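We draw the step across the board, `[CH3:4][OH:1].COC(=O)c1ccc(/[CH:9]=[N:6]/C)cc1>>[CH2:4]=[O:1].COC(=O)c1ccc([CH2:9][NH:6]C)cc1`, and look at which groups sit on or next to the reacting atoms. On the left, C4 carries O1 and H4, and O1 carries H1. In the partner molecule, C9 is joined to N6 by a double bond. C9 also carries one hydrogen and a benzene ring, and that ring bears a methyl ester group para to C9. N6 carries a methyl group.

Now we compare the two sides of the arrow. Two bonds form, H4-C9 and H1-N6. Two break, H4-C4 and O1-H1. C4-O1 rises to a double bond, and C9-N6 drops to a single bond. The ester group and the ring stand as drawn on both sides.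

As drawn, from left to right, this step is an uncatalysed transfer of two hydrogens from an alcohol to an imine.

The saddle point and the minima on both sides are optimised at B3LYP-D3(BJ)/def2-SVP, and each other level on our list is a single point on those geometries. How high is the saddle point, and how far does that number differ from level to level? What does the reaction energy come to on each row?

Unless something else is named, an energy here is an electronic energy at B3LYP-D3(BJ)/def2-SVP in the gas phase, and a barrier is counted from the separated molecules. The opening row of the board holds a barrier of 21.1 kcal/mol in electronic energy above the separated molecules at B3LYP-D3(BJ)/def2-SVP in the gas phase. Beside it we write a reaction energy of 2.6 kcal/mol in electronic energy between the separate, relaxed molecules of the two sides at B3LYP-D3(BJ)/def2-SVP in the gas phase.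

We keep the basis set and turn to the next row, where the calculation gives a barrier of 27.4 kcal/mol in electronic energy above the separated molecules at B3LYP/def2-SVP//B3LYP-D3(BJ)/def2-SVP in the gas phase. Its partner entry is a reaction energy of 4.1 kcal/mol in electronic energy between the separate, relaxed molecules of the two sides at B3LYP/def2-SVP//B3LYP-D3(BJ)/def2-SVP in the gas phase. Set against B3LYP-D3(BJ)/def2-SVP, B3LYP/def2-SVP//B3LYP-D3(BJ)/def2-SVP raises the barrier, counted from the separated molecules, by 6.3 kcal/mol, both in electronic energy in the gas phase.

What happens on this basis set with another functional? The step now has a barrier of 20.0 kcal/mol in electronic energy above the separated molecules at PBE0-D3(BJ)/def2-SVP//B3LYP-D3(BJ)/def2-SVP in the gas phase. Next to that stands a reaction energy of 2.3 kcal/mol in electronic energy between the separate, relaxed molecules of the two sides at PBE0-D3(BJ)/def2-SVP//B3LYP-D3(BJ)/def2-SVP in the gas phase.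

The following row replaces the basis set and keeps that functional. Here we note a barrier of 24.2 kcal/mol in electronic energy above the separated molecules at PBE0-D3(BJ)/def2-TZVP//B3LYP-D3(BJ)/def2-SVP in the gas phase, and then a reaction energy of 4.5 kcal/mol in electronic energy between the separate, relaxed molecules of the two sides at PBE0-D3(BJ)/def2-TZVP//B3LYP-D3(BJ)/def2-SVP in the gas phase. Set against B3LYP-D3(BJ)/def2-SVP, PBE0-D3(BJ)/def2-TZVP//B3LYP-D3(BJ)/def2-SVP raises the barrier, counted from the separated molecules, by 3.1 kcal/mol, both in electronic energy in the gas phase.

Two rows remain, each with a functional and a basis set of its own. The first of them carries a barrier of 29.4 kcal/mol in electronic energy above the separated molecules at M06-2X/6-31G(d)//B3LYP-D3(BJ)/def2-SVP in the gas phase. We add a reaction energy of 2.3 kcal/mol in electronic energy between the separate, relaxed molecules of the two sides at M06-2X/6-31G(d)//B3LYP-D3(BJ)/def2-SVP in the gas phase. Set against B3LYP-D3(BJ)/def2-SVP, M06-2X/6-31G(d)//B3LYP-D3(BJ)/def2-SVP raises the barrier, counted from the separated molecules, by 8.4 kcal/mol, both in electronic energy in the gas phase.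

On the closing row we enter a barrier of 29.0 kcal/mol in electronic energy above the separated molecules at ωB97X-D/6-311+G(d,p)//B3LYP-D3(BJ)/def2-SVP in the gas phase. Under it goes a reaction energy of 2.1 kcal/mol in electronic energy between the separate, relaxed molecules of the two sides at ωB97X-D/6-311+G(d,p)//B3LYP-D3(BJ)/def2-SVP in the gas phase. Set against B3LYP-D3(BJ)/def2-SVP, ωB97X-D/6-311+G(d,p)//B3LYP-D3(BJ)/def2-SVP raises the barrier, counted from the separated molecules, by 8.0 kcal/mol, both in electronic energy in the gas phase.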